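`O=[C:8]1[CH:3]=[N:1][C:2](=O)[CH2:7][NH:9]1`

Student: If a paper quotes a barrier for this ring opening, how far does that number depend on the level named beside it?

Start with the ring of atoms in which the bonds change. At the saddle point the reacting atoms C7, C2, N1, C3, C8 and N9 form a ring of six, and every bond that changes, apart from the C=O bonds on C2 and C8, lies between two neighbours in it. The starting molecule is `O=[C:8]1[CH:3]=[N:1][C:2](=O)[CH2:7][NH:9]1`, and the step as a whole is `O=[C:8]1[CH:3]=[N:1][C:2](=O)[CH2:7][NH:9]1>>[O-]/[C:8](=[CH:3]/[N+:1]#[C:2][O-])[NH+:9]=[CH2:7]`.

Read the drawn structures around that circuit. C7-C2 breaks, and it is the only bond that breaks; no new bond forms, so the cycle opens into the chain `[O-]/[C:8](=[CH:3]/[N+:1]#[C:2][O-])[NH+:9]=[CH2:7]`. C7-N9 rises to a double bond, which leaves C7 as a terminal methylene end on a positively charged N9. C8-C3 rises to a double bond as well. C3-N1 drops to a single bond, N1-C2 rises to a triple bond, and outside the ring the C=O bonds on C2 and C8 both drop to single bonds. The product as drawn carries formal positive charges on N9 and N1 and formal negative charges on both oxygen atoms, where the reactant is drawn with no formal charges at all.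

What does it cost to reach the saddle point, and what does the answer become when other levels are applied to the same stationary points? One convention is needed beforehand: barriers are counted from the minimum at the reactant end of the path; unless something else is named they are given in electronic energy, in the gas phase, at B3LYP-D3(BJ)/def2-SVP. The saddle point and the minima on both sides were optimised at that level, and every other level is a single point on those structures.

For the opening of this ring, keeping the structures of the saddle point and of the minima on both sides as B3LYP-D3(BJ)/def2-SVP gave them, the barrier in electronic energy above the minimum at the reactant end of the path in the gas phase is 49.2 kcal/mol at B3LYP-D3(BJ)/def2-SVP, 49.5 kcal/mol at B3LYP/def2-SVP, 56.6 kcal/mol at M06-2X/def2-TZVP and 60.6 kcal/mol at ωB97M-V/def2-TZVP.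

Take the other levels one at a time, beginning with the dispersion term, where at B3LYP-D3(BJ)/def2-SVP, in electronic energy, the D3(BJ) dispersion term moves the barrier, counted from the minimum at the reactant end of the path, by 0.2 kcal/mol, which counts as about the same.

Next comes a level with another functional and another basis set: set against B3LYP-D3(BJ)/def2-SVP, M06-2X/def2-TZVP//B3LYP-D3(BJ)/def2-SVP raises the barrier, counted from the minimum at the reactant end of the path, by 7.3 kcal/mol, both in electronic energy in the gas phase.

For the remaining level, set against B3LYP-D3(BJ)/def2-SVP, ωB97M-V/def2-TZVP//B3LYP-D3(BJ)/def2-SVP raises the barrier, counted from the minimum at the reactant end of the path, by 11.4 kcal/mol, both in electronic energy in the gas phase.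

How is the open chain placed against the ring? The geometry's own level yields a 39.2 kcal/mol reaction energy in electronic energy between the minima at the two ends of the path at B3LYP-D3(BJ)/def2-SVP in the gas phase.

Leaving out the dispersion term, one obtains a 38.0 kcal/mol reaction energy in electronic energy between the minima at the two ends of the path at B3LYP/def2-SVP//B3LYP-D3(BJ)/def2-SVP in the gas phase.

The third level returns a 42.7 kcal/mol reaction energy in electronic energy between the minima at the two ends of the path at M06-2X/def2-TZVP//B3LYP-D3(BJ)/def2-SVP in the gas phase.

The fourth level has a 47.3 kcal/mol reaction energy in electronic energy between the minima at the two ends of the path at ωB97M-V/def2-TZVP//B3LYP-D3(BJ)/def2-SVP in the gas phase.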